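`Clc1cccc([N:3]=[N+:4]=[N-:7])c1.O=C(C(F)(F)F)[CH:6]=[CH2:8]`

What happens to the barrier of one cycloaddition when the group on N3 of the azide is varied over four aryl groups, and which other quantities change from member to member?

The reaction as drawn for the first member is `Clc1cccc([N:3]=[N+:4]=[N-:7])c1.O=C(C(F)(F)F)[CH:6]=[CH2:8]>>O=C(C(F)(F)F)[C@@H:6]1[N:3](c2cccc(Cl)c2)[N:4]=[N:7][CH2:8]1`. The aryl group sits on N3, the end of the azide chain N3, N4, N7. The other end, N7, carries no group. In the alkene `[CH2:8]=[CH:6]C(=O)C(F)(F)F`, C6 carries the carbonyl group with its trifluoromethyl group, and C8 is the bare methylene end. Two bonds form, N3-C6 and N7-C8, and they close a ring of five atoms: N3, N4, N7, C8 and C6. C6-C8 drops to a single bond, and N3-N4 drops to a single bond as well.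

The alkene is the same in all four members, and only the aryl group differs. The azides are `[N-:7]=[N+:4]=[N:3]c1cccc(Cl)c1`, `N#Cc1cccc([N:3]=[N+:4]=[N-:7])c1`, `[N-:7]=[N+:4]=[N:3]c1c(F)c(F)c(F)c(F)c1F` and `[N-:7]=[N+:4]=[N:3]c1ccccc1Cl`. They fall into two pairs as drawn. In the 3-chlorophenyl and 3-cyanophenyl members the ring bears one group, meta to the carbon bonded to N3, and both ortho carbons carry hydrogen. In the 2-chlorophenyl and pentafluorophenyl members a halogen stands ortho to that carbon: one chlorine in the first case, and in the second a fluorine on each of the five free ring carbons.

The forecaster reasoned that the pairing that mattered would be the filled orbital of the azide with the empty orbital of the alkene. Pulling electron density out of the ring and out of N3 should then raise the barrier. The forecaster expected the 2-chlorophenyl member to have the lowest barrier since its ortho chlorine should twist the ring and keep the azide richer in electrons. The 3-chlorophenyl member should come next, with a coplanar ring and a meta chlorine withdrawing by induction. The 3-cyanophenyl member should be clearly slower than both chlorine cases, with a stronger withdrawing group at the meta position. The forecaster judged that the five fluorines of the pentafluorophenyl member would give the highest barrier of the set, despite the twist from its ortho fluorines.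

What follows is electronic energy at ωB97M-V/def2-TZVP on geometries from B3LYP-D3(BJ)/def2-SVP in the gas phase, with each barrier counted from the separated molecules, wherever nothing else is named.

On the four barriers, the blind forecast that the barriers would rise in the order the 2-chlorophenyl member, the 3-chlorophenyl member, the 3-cyanophenyl member and the pentafluorophenyl member does not hold: in rising order of the barrier in electronic energy above the separated molecules at ωB97M-V/def2-TZVP//B3LYP-D3(BJ)/def2-SVP in the gas phase: the 2-chlorophenyl member, 14.9 kcal/mol, and the pentafluorophenyl member, 15.4 kcal/mol, about the same; the 3-chlorophenyl member, 16.7 kcal/mol, and the 3-cyanophenyl member, 16.9 kcal/mol, about the same. The series spans a range of 2.0 kcal/mol between the lowest and the highest value of the barrier in electronic energy above the separated molecules at ωB97M-V/def2-TZVP//B3LYP-D3(BJ)/def2-SVP in the gas phase in the series. It also covers a range of 1.6 kcal/mol between the lowest and the highest value of the barrier in electronic energy above the separated molecules at B3LYP-D3(BJ)/def2-SVP in the gas phase in the series.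

Does the reaction energy change from member to member as well? The calculation assigns a reaction energy for the 3-chlorophenyl member of -26.9 kcal/mol in electronic energy between the separate, relaxed molecules of the two sides at ωB97M-V/def2-TZVP//B3LYP-D3(BJ)/def2-SVP in the gas phase. Beside it stands a reaction energy for the 3-cyanophenyl member of -27.0 kcal/mol in electronic energy between the separate, relaxed molecules of the two sides at ωB97M-V/def2-TZVP//B3LYP-D3(BJ)/def2-SVP in the gas phase. Next comes a reaction energy for the pentafluorophenyl member of -27.0 kcal/mol in electronic energy between the separate, relaxed molecules of the two sides at ωB97M-V/def2-TZVP//B3LYP-D3(BJ)/def2-SVP in the gas phase. The set is completed by a reaction energy for the 2-chlorophenyl member of -28.0 kcal/mol in electronic energy between the separate, relaxed molecules of the two sides at ωB97M-V/def2-TZVP//B3LYP-D3(BJ)/def2-SVP in the gas phase.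

The saddle points come next. Bond orders are Wiberg bond orders in the IAO basis, at B3LYP-D3(BJ)/def2-SVP. The transition state is early in all four members. What are the distances of the two new bonds there? The optimised structures have 2.21 Å for N3-C6 and 1.95 Å for N7-C8 at the transition state of the 3-chlorophenyl member, and 2.21 Å for N3-C6 and 1.95 Å for N7-C8 at the transition state of the 3-cyanophenyl member. The other pair of azides has 2.19 Å for N3-C6 and 1.97 Å for N7-C8 at the transition state of the pentafluorophenyl member, and 2.21 Å for N3-C6 and 1.92 Å for N7-C8 at the transition state of the 2-chlorophenyl member.

How evenly do the two bonds change? The azides with a meta group come to a synchronicity of 0.76 at the transition state of the 3-chlorophenyl member and a synchronicity of 0.77 at the transition state of the 3-cyanophenyl member. The halogens in ortho position go with a synchronicity of 0.78 at the transition state of the pentafluorophenyl member and a synchronicity of 0.74 at the transition state of the 2-chlorophenyl member. For this last azide, at the transition state of the 2-chlorophenyl member, N3-C6 is less advanced than N7-C8, and on average the two forming bonds stand at 40% of their change in bond order at the transition state of the 2-chlorophenyl member.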